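Question: for the cleavage `C[C@H:3]1[CH2:6][C@@:8]2(O)C[C@@H:4]12>>C[CH:3]=[CH2:6].O[C:8]1=[CH:4]C1`, how high is the barrier at each of the levels applied to the saddle point and the minima on both sides of it?

Answer. The reactant `C[C@H:3]1[CH2:6][C@@:8]2(O)C[C@@H:4]12` is drawn as a four-membered ring and a three-membered ring that share one bond, C8-C4. C3 carries a methyl group and one hydrogen. C6 is a methylene group and stands between C3 and C8. C8 carries the hydroxyl group and is also tied to the unlabelled methylene carbon of the small ring, which in turn is tied to C4. C4 carries one hydrogen.

The products are propene, `C[CH:3]=[CH2:6]`, and a cyclopropene that keeps the hydroxyl group, `O[C:8]1=[CH:4]C1`. Reading the two sides against each other, C3-C4 breaks and C6-C8 breaks. C3-C6 rises to a double bond, and C8-C4 rises to a double bond. The methyl group stays on C3, the hydroxyl group stays on C8, and the three-membered ring stays closed. At the saddle point the reacting atoms form a ring of four atoms. The geometries were optimised at B3LYP-D3(BJ)/def2-SVP; every other level is a single point on them.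

What remains open is put as questions. How high is the barrier at the geometry's own level? What do the other levels give for it? What is the part of the dispersion term?

As a convention, energies are given in electronic energy at B3LYP-D3(BJ)/def2-SVP in the gas phase, unless something else is named, and a barrier is counted from the minimum at the reactant end of the path.

Now the barriers: keeping the structures of the saddle point and of the minima on both sides as B3LYP-D3(BJ)/def2-SVP gave them, the barrier in electronic energy above the minimum at the reactant end of the path in the gas phase is 96.4 kcal/mol at B3LYP-D3(BJ)/def2-SVP, 97.4 kcal/mol at B3LYP/def2-SVP and 99.3 kcal/mol at M06-2X/def2-TZVP.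

Next the energies between the two ends of the path, in the same order of levels. At the geometry's own level the cleavage has a reaction energy in electronic energy between the minima at the two ends of the path at B3LYP-D3(BJ)/def2-SVP in the gas phase that comes to 37.0 kcal/mol. With the dispersion term left out, the calculation finds a reaction energy in electronic energy between the minima at the two ends of the path at B3LYP/def2-SVP//B3LYP-D3(BJ)/def2-SVP in the gas phase that comes to 35.4 kcal/mol. The third level yields a reaction energy in electronic energy between the minima at the two ends of the path at M06-2X/def2-TZVP//B3LYP-D3(BJ)/def2-SVP in the gas phase that comes to 37.9 kcal/mol.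

Finally the shifts. As for the dispersion term, at B3LYP-D3(BJ)/def2-SVP, in electronic energy, the D3(BJ) dispersion term lowers the barrier, counted from the minimum at the reactant end of the path, by 1.1 kcal/mol. As for the third level, in electronic energy in the gas phase, the change from B3LYP-D3(BJ)/def2-SVP to M06-2X/def2-TZVP//B3LYP-D3(BJ)/def2-SVP raises the barrier, counted from the minimum at the reactant end of the path, by 2.9 kcal/mol.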